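A: In `C[C:1]1(C)[C:8](=O)[CH:6]=[C:2]1c1ccoc1>>C[C:1](C)=[C:2](c1ccoc1)[CH:6]=[C:8]=O`, C8-C1 has to break, and the drawing shows no new bond between atoms that were apart. That one break is the whole list of bonds lost.

B: What else changes in the drawing?

A: The ring as drawn has four carbons: C1, C2, C6 and C8. C1 carries two methyl groups, C8 carries the carbonyl oxygen, C6 carries one hydrogen, and C2 carries the furan ring. C2-C1 rises to a double bond. C8-C6 rises to a double bond as well, and C6-C2 drops to a single bond. The furan ring is drawn alike on both sides.

B: So what do we call the step?

A: The step drawn here, read from left to right, is an electrocyclic ring opening of a cyclobutenone to a vinylketene.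

B: Where do the structures come from?

A: The saddle point and the minima on both sides were optimised at B3LYP-D3(BJ)/def2-SVP. Every other level is a single point on those geometries.

B: Then two things are open. How high is the barrier to breaking C8-C1, and how far does that number differ from level to level?

A: Start with the differences. What follows is electronic energy at B3LYP-D3(BJ)/def2-SVP in the gas phase, with each barrier counted from the reactant at its lowest located minimum, wherever nothing else is named.

B: What does the dispersion term do here?

A: For this saddle point, at B3LYP-D3(BJ)/def2-SVP, in electronic energy, the D3(BJ) dispersion term moves the barrier, counted from the reactant at its lowest located minimum, by 0.5 kcal/mol: the two values count as about the same.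

B: And the step to ωB97M-V/def2-TZVP?

A: For the same saddle point, in electronic energy in the gas phase, the change from B3LYP-D3(BJ)/def2-SVP to ωB97M-V/def2-TZVP//B3LYP-D3(BJ)/def2-SVP raises the barrier, counted from the reactant at its lowest located minimum, by 3.3 kcal/mol.

B: Now ωB97X-D/def2-TZVP.

A: Here too the structures are untouched, and in electronic energy in the gas phase, the change from B3LYP-D3(BJ)/def2-SVP to ωB97X-D/def2-TZVP//B3LYP-D3(BJ)/def2-SVP raises the barrier, counted from the reactant at its lowest located minimum, by 4.0 kcal/mol.

B: What are the barriers themselves, in that order?

A: The calculation begins with a 28.6 kcal/mol barrier in electronic energy above the reactant at its lowest located minimum at B3LYP-D3(BJ)/def2-SVP in the gas phase. Beside it stands a 29.1 kcal/mol barrier in electronic energy above the reactant at its lowest located minimum at B3LYP/def2-SVP//B3LYP-D3(BJ)/def2-SVP in the gas phase. The next entry is a 31.9 kcal/mol barrier in electronic energy above the reactant at its lowest located minimum at ωB97M-V/def2-TZVP//B3LYP-D3(BJ)/def2-SVP in the gas phase. The series ends with a 32.6 kcal/mol barrier in electronic energy above the reactant at its lowest located minimum at ωB97X-D/def2-TZVP//B3LYP-D3(BJ)/def2-SVP in the gas phase.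

B: Now the two ends of the path. What separates the open chain from the four-membered ring at each level?

A: The series opens with a 3.6 kcal/mol reaction energy in electronic energy between the reactant and the product, each at its lowest located minimum at B3LYP-D3(BJ)/def2-SVP in the gas phase. Next comes a 4.1 kcal/mol reaction energy in electronic energy between the reactant and the product, each at its lowest located minimum at B3LYP/def2-SVP//B3LYP-D3(BJ)/def2-SVP in the gas phase. Then there is a 4.6 kcal/mol reaction energy in electronic energy between the reactant and the product, each at its lowest located minimum at ωB97M-V/def2-TZVP//B3LYP-D3(BJ)/def2-SVP in the gas phase. It closes with a 5.5 kcal/mol reaction energy in electronic energy between the reactant and the product, each at its lowest located minimum at ωB97X-D/def2-TZVP//B3LYP-D3(BJ)/def2-SVP in the gas phase.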